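Notes to self, structures first. In the reactant `CO[C:5](=O)[C@:3]1(C)[CH:7]=[CH:1][C:6](c2ccoc2)=[CH:4]1`, C3 is the saturated ring carbon that holds the methyl group and the ester carbon C5. Its neighbour C4 bears one hydrogen and is double-bonded to C6, and C6 carries the furyl group. C7 and C1 are the other alkene pair of the ring. The whole step as drawn: `CO[C:5](=O)[C@:3]1(C)[CH:7]=[CH:1][C:6](c2ccoc2)=[CH:4]1>>CO[C:5](=O)[C@@H:4]1[C:3](C)=[CH:7][CH:1]=[C:6]1c1ccoc1`. C5-C3 breaks and C5-C4 forms, so the ester group moves from C3 to the neighbouring C4. As drawn, C3-C7 and C6-C1 rise to double bonds, and C4-C6 and C1-C7 drop to single bonds.

The step drawn here, read from left to right, is a [1,5]-sigmatropic shift of an acyl group around a cyclopentadiene ring.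

From the structures one would expect a single bridged transition state with C5 bonded to C3 and C4 at once. The forecaster reasoned that a carbonyl carbon should migrate more readily than an alkyl carbon because its empty orbital could accept ring electron density in that geometry. It reasoned that the methyl group on C3 and the furyl group on C6 should help as well. The forecaster judged that these effects should lower the barrier relative to a hydrocarbon shift. The step should be modestly exothermic, which should keep the transition state from being late. The forecaster expected the transition state roughly midway along the path. The forecaster expected the breaking of C5-C3 and the forming of C5-C4 to go together because the migration would be a single concerted process. The whole path should run in one continuous stage with no intermediate.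

Now the calculation. For the numbers, unless something else is named, an energy here is an electronic energy at B3LYP-D3(BJ)/def2-SVP in the gas phase, and a barrier is counted from the minimum at the reactant end of the path. Bond orders are Wiberg bond orders in the IAO basis.

Watch C5 and its two partners C3 and C4: at 24% of the stretch of the path in which the bonds change the electronic energy at B3LYP-D3(BJ)/def2-SVP in the gas phase is 13.5 kcal/mol above the minimum at the reactant end of the path, with C5-C4 at 2.16 Å (bond order 0.09), C5-C3 at 1.60 Å (0.84).

Where does the transition state lie? The transition state comes at 54% of the stretch of the path in which the bonds change. Back to C5-C4 and C5-C3 at that place: at 54% of the stretch of the path in which the bonds change the electronic energy at B3LYP-D3(BJ)/def2-SVP in the gas phase is 28.0 kcal/mol above the minimum at the reactant end of the path, with C5-C4 at 1.85 Å (bond order 0.45), C5-C3 at 1.86 Å (0.46). At the saddle point itself, C5-C3 and C5-C4 are about equally far along at the transition state. The blind forecast that the transition state would be central holds: judged by how far the bond changes have come at the transition state, 49% on average (under 40% early, over 60% late), the transition state is central; the per cent of the stretch says where it lies on the way, which is another measure.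

Do C5-C3 and C5-C4 change one after the other, or together? The blind forecast that the two bonds would change together along the path holds: along the path C5-C3 and C5-C4 change together. C5-C3 is half changed at 53% of the stretch of the path in which the bonds change, and C5-C4 is half changed at 55% of that stretch. For the shape of the whole path, the blind forecast that the path would run in one stage holds: the path has a single stage.

How high is the climb? The calculation gives a barrier of 31.1 kcal/mol in electronic energy above the minimum at the reactant end of the path at ωB97M-V/def2-TZVP//B3LYP-D3(BJ)/def2-SVP in the gas phase. Next to it stands a barrier of 28.0 kcal/mol in electronic energy above the minimum at the reactant end of the path at B3LYP-D3(BJ)/def2-SVP in the gas phase. The blind forecast of 26.0 kcal/mol for the barrier in electronic energy above the minimum at the reactant end of the path at B3LYP-D3(BJ)/def2-SVP in the gas phase was 2.0 kcal/mol too low, which counts as a hit.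

The point at 54% of the stretch of the path in which the bonds change is not the path's end: its energy stands 32.8 kcal/mol above the minimum at the product end of the path. The step has a reaction energy of -4.8 kcal/mol in electronic energy between the minima at the two ends of the path at B3LYP-D3(BJ)/def2-SVP in the gas phase.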